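What can be read off the drawing before any number is asked for? The reactant `C[C@H]1O[C@H:2]1[C:8]#[N:9]` is an epoxide. One ring carbon bears a methyl group and a hydrogen. The other ring carbon, C2, bears a hydrogen and the cyano group, joined through C8, with N9 at the outer end of the triple bond. In the product `C[C@H]1O[C@H:2]1[N+:9]#[C-:8]` the same two atoms are still triply bonded to each other, but now N9 is attached to C2 and C8 is the free end, drawn with a negative formal charge against a positive one on N9. Two bonds change: C2-C8 breaks and C2-N9 forms. C2, C8 and N9 make up a ring of three atoms at the transition state.

What would one expect from that alone? The forecaster pictured the cyano unit pivoting intact on C2, and it reasoned that no intermediate should appear, so that the path would run in one stage. The forecaster argued that a carbon-carbon bond would have to be given up before the new carbon-nitrogen bond could repay it, so the climb was expected to be steep. The forecaster assumed that the product would lie above the reactant, and it concluded that the transition state would be late. The forecaster thought that the old bond would need to stretch before C2 could reach the nitrogen end, so C2-C8 was expected to change before C2-N9.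

Each of these claims needs a number behind it, and numbers need conventions. On the energies, unless something else is named, an energy here is an electronic energy at B3LYP-D3(BJ)/def2-SVP in the gas phase, and a barrier is counted from the minimum at the reactant end of the path. On the bonds, bond orders are Wiberg bond orders in the IAO basis.

Where do the three atoms stand at the start of the stretch that matters? The calculation gives a point there: at 2% of the stretch of the path in which the bonds change the electronic energy at B3LYP-D3(BJ)/def2-SVP in the gas phase is 37.9 kcal/mol above the minimum at the reactant end of the path, with C2-N9 at 2.23 Å (bond order 0.05), C2-C8 at 1.53 Å (0.95).

How high is the top? The calculation gives a barrier of 60.1 kcal/mol in electronic energy above the minimum at the reactant end of the path at B3LYP-D3(BJ)/def2-SVP in the gas phase. On the same geometries it also gives a barrier of 55.8 kcal/mol in electronic energy above the minimum at the reactant end of the path at ωB97M-V/def2-TZVP//B3LYP-D3(BJ)/def2-SVP in the gas phase. On the height, the blind forecast of 62.0 kcal/mol for the barrier in electronic energy above the minimum at the reactant end of the path at B3LYP-D3(BJ)/def2-SVP in the gas phase came out 1.9 kcal/mol too high, which counts as a hit.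

Where along the stretch does that top lie? According to the calculation, the transition state comes at 42% of the stretch of the path in which the bonds change. On the position, the blind forecast that the transition state would be late does not hold: judged by how far the bond changes have come, the transition state is central.

The next thing to look at is the far side of the top, where the question is what holds C2 to the cyano unit. There, at 73% of the stretch of the path in which the bonds change the electronic energy at B3LYP-D3(BJ)/def2-SVP in the gas phase is 49.0 kcal/mol above the minimum at the reactant end of the path, with C2-N9 at 1.56 Å (bond order 0.77), C2-C8 at 2.03 Å (0.19).

Which of the two bonds moves when? The calculation finds that C2-C8 reaches half of its change at 44% of the stretch of the path in which the bonds change, and that C2-N9 reaches half of its change at 50% of that stretch. On the sequence, the blind forecast that C2-C8 would change before C2-N9 along the path has the numbers leaning its way: they put C2-C8 ahead, though not by enough on every measure for a firm call.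

Is there any pause on the way? On the shape of the path, the forecast that the path would run in one stage holds: along the path the bonds change in one stage.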